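What has to happen for `C[C:8]1=[C:7](N)[N:4](C)[C:5](=O)C1>>C[C:8]1(/[C:7](N)=[N:4]/C)C[C:5]1=O` to go, and how high is the barrier of this step?

Start with the bonds: C5-C8 has to be made and N4-C5 has to be broken. The steps classed with this one are steps that start from one molecule, taken from two public data sets and computed anew; they share one pattern of bonds with it: a carbon-carbon bond forms, a carbon-nitrogen bond breaks, a carbon-nitrogen single bond becomes a double bond and a carbon-carbon double bond becomes a single bond. The class takes in which changing bonds share an atom and leaves out all else in a structure; in size the members go up to 10 non-hydrogen atoms.

Now take the reactant atom by atom. It is a five-membered lactam, with N4, C5, a methylene carbon, C8 and C7 making up the ring. C5 is the carbonyl carbon, joined to N4 and to the methylene carbon. N4 carries a methyl group and is bonded to both C5 and C7. C7 bears an amino group and is double-bonded to C8. C8 carries a methyl group and is joined to the methylene carbon.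

In the step, C5-C8 forms between the carbonyl carbon and the ring carbon that carries the methyl group. N4-C5 breaks. N4-C7 rises to a double bond, and C7-C8 drops to a single bond. At the saddle point, N4, C5, C8 and C7 form a ring of four atoms.

What is new in the product is a three-membered ring of C5, C8 and the methylene carbon, which makes it a cyclopropanone. C8 now bears the methyl group and C7 outside that ring, and C7 is the central carbon of an amidine, with its amino group and the methyl-bearing N4.

In this class one molecule passes through the saddle point; level, geometries and harmonic frequencies: B3LYP-D3(BJ)/def2-SVP; an ideal gas, 298.15 K, 1 atm; barriers count from the minimum at the reactant end of the path. To the electronic barrier are added the changes in zero-point energy and thermal enthalpy and the entropy term, which is minus the temperature times the change in entropy. In electronic energy the barrier is 66.1 kcal/mol, in free energy 62.3 kcal/mol: this step's correction comes to -3.8 kcal/mol. The entropy term alone comes to -1.4 kcal/mol: a single molecule keeps its translation and nearly all its rotation on the way to the saddle point. Four in five of 194 counted steps of the class show a correction from -3.4 kcal/mol to -0.6 kcal/mol, median -1.7 kcal/mol; this step's correction lies under that range. On a further step of the class take 1.7 kcal/mol off the electronic barrier and keep a margin of 1.7 kcal/mol: that held in at least four of five counted steps. The rule's answer for this step is 64.4 kcal/mol, the calculated barrier 62.3 kcal/mol; they part by 2.1 kcal/mol: outside the margin.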